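`CS(=O)(=O)[N:9]=[N+:1]=[N-:4].c1coc([C:8]#[CH:7])n1`

What happens to the barrier of this ring closure when the group on N9 is changed from methylsulfonyl to allyl and nothing else is touched? The methylsulfonyl member is drawn as `CS(=O)(=O)[N:9]=[N+:1]=[N-:4].c1coc([C:8]#[CH:7])n1>>CS(=O)(=O)[n:9]1[n:1][n:4][c:8](-c2ncco2)[cH:7]1`. The allyl member starts from `C=CC[N:9]=[N+:1]=[N-:4]` in place of `CS(=O)(=O)[N:9]=[N+:1]=[N-:4]`, meets the same alkyne `[CH:7]#[C:8]c1ncco1`, and ends at `C=CC[n:9]1[cH:7][c:8](-c2ncco2)[n:4][n:1]1`. In both members, the azide nitrogen N9 joins C7, the alkyne carbon that bears hydrogen. N4, at the other end of the azide, joins C8, the alkyne carbon that bears the oxazole ring. Two bonds form, N9-C7 and N4-C8, and a ring of five atoms closes. The varied group stands directly on N9, an atom that gains a bond.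

Three things are open. How high is the barrier in each member? How do the two new bonds stand at each transition state? Where does each member's step end?

The barriers come first, and unless something else is named, barriers are counted from the separated molecules and given in electronic energy, in the gas phase, at ωB97M-V/def2-TZVP//B3LYP-D3(BJ)/def2-SVP. For this pair, from the methylsulfonyl member to the allyl member the barrier in electronic energy above the separated molecules at ωB97M-V/def2-TZVP//B3LYP-D3(BJ)/def2-SVP in the gas phase goes down by 1.8 kcal/mol, from 20.3 kcal/mol to 18.5 kcal/mol.

Attention now moves to the transition state, and the bond orders are of Wiberg's kind, in the IAO basis, at B3LYP-D3(BJ)/def2-SVP. The varied group stands on N9. The next bond to ask about is N9-C7, with N4-C8 beside it. How does the pair of new bonds stand in the methylsulfonyl member? In the optimised structure, at the transition state of the methylsulfonyl member, N9-C7 and N4-C8 are about equally far along. And with the allyl group on N9? Here, at the transition state of the allyl member, N9-C7 and N4-C8 are about equally far along. Setting the two structures side by side, the two members are about the same in the mean share of their change in bond order that the two forming bonds have made, the share of its change in bond order that N9-C7 has made, the share of its change in bond order that N4-C8 has made and the synchronicity, all at the transition state. Where on the path do these saddle points stand? In the calculation, the transition state is early in both members.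

The step ends at the closed ring, with the varied group still on N9. For that end point, the reaction energy in electronic energy between the separate, relaxed molecules of the two sides at ωB97M-V/def2-TZVP//B3LYP-D3(BJ)/def2-SVP in the gas phase for the methylsulfonyl member, -68.9 kcal/mol, is higher than that for the allyl member, -78.9 kcal/mol.

A second pair of barriers stands beside the first: the barrier in electronic energy above the separated molecules at B3LYP-D3(BJ)/def2-SVP in the gas phase for the methylsulfonyl member, 14.9 kcal/mol, is higher than that for the allyl member, 13.0 kcal/mol.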